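`CC/[CH:8]=[N+:9](/C)[CH2-:5].CC(C)[C:4]#[CH:1]`

The ring in which the bonds change holds five atoms: C8, N9 and C5 from `CC/[CH:8]=[N+:9](/C)[CH2-:5]`, C1 and C4 from `CC(C)[C:4]#[CH:1]`. N9 carries a formal positive charge, a methyl group and a double bond to C8. C8 also carries the ethyl group and one hydrogen, while C5, the methylene end, carries the formal negative charge. In the other molecule a triple bond joins C1 and C4, with the isopropyl group on C4 and a hydrogen on C1. The two outer atoms of the chain C8, N9, C5 each have to meet one carbon of that triple bond, and there are two ways to pair them.

The path named substituted carbon at unsubstituted carbon runs `CC/[CH:8]=[N+:9](/C)[CH2-:5].CC(C)[C:4]#[CH:1]>>CC[C@H:8]1[N:9](C)[CH2:5][C:4](C(C)C)=[CH:1]1`. In it C8-C1 forms and C5-C4 forms, and C1 ends up as the ring atom between C8 and C4. The path named substituted carbon at substituted carbon runs `CC/[CH:8]=[N+:9](/C)[CH2-:5].CC(C)[C:4]#[CH:1]>>CC[C@H:8]1[N:9](C)[CH2:5][CH:1]=[C:4]1C(C)C`. In it C8-C4 forms and C5-C1 forms, and the carbons bearing the ethyl and isopropyl groups end up directly bonded to each other. On either path C8-N9 drops to a single bond, and C1-C4, drawn triple in the starting molecule, is drawn double in the product. The two products are isomers, `CC[C@@H]1C=C(C(C)C)CN1C` and `CC[C@@H]1C(C(C)C)=CCN1C`, each a five-membered ring with one nitrogen and one carbon-carbon double bond. They differ in which neighbour the isopropyl-bearing ring carbon has.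

For the discussion of progress along the path, by bond order is meant the Wiberg bond order in the IAO basis, at B3LYP-D3(BJ)/def2-SVP. Three matters are open. How far have the two new bonds come on each path when the transition state is reached? How high is each barrier from the common zero of the separated molecules? What, if anything, sets the two transition states apart?

Following each path to its transition state, the calculation finds lengths of 2.49 Å for C8-C1 and 2.53 Å for C5-C4 at the transition state of the substituted carbon at unsubstituted carbon path. The rival structure has lengths of 2.51 Å for C8-C4 and 2.50 Å for C5-C1 at the transition state of the substituted carbon at substituted carbon path.

The heights of the two saddle points come next. What follows is electronic energy at ωB97M-V/def2-TZVP on geometries from B3LYP-D3(BJ)/def2-SVP in the gas phase, with each barrier counted from the separated molecules, wherever nothing else is named. On that footing, the barrier in electronic energy above the separated molecules at ωB97M-V/def2-TZVP//B3LYP-D3(BJ)/def2-SVP in the gas phase on the substituted carbon at unsubstituted carbon path, 2.7 kcal/mol, and that on the substituted carbon at substituted carbon path, 2.5 kcal/mol, are about the same. Expressed as a gap, the barrier in electronic energy above the separated molecules at ωB97M-V/def2-TZVP//B3LYP-D3(BJ)/def2-SVP in the gas phase of the substituted carbon at substituted carbon path and that of the substituted carbon at unsubstituted carbon path lie 0.2 kcal/mol apart, which counts as about the same. For the fork as a whole, the substituted carbon at substituted carbon path and the substituted carbon at unsubstituted carbon path lie too close to name a winner.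

The remaining question, what sets the two transition states apart, can be taken one point at a time. Where do they stand on the way from the separated molecules to the ring? The transition state is early in both paths. Within each structure, how do the two new bonds compare? For the pairing of C8 with C1, C8-C1 at the transition state of the substituted carbon at unsubstituted carbon path, 2.49 Å, is shorter than C5-C4, 2.53 Å. As for progress, C8-C1 and C5-C4 are about equally far along at the transition state of the substituted carbon at unsubstituted carbon path. For the pairing of C8 with C4, C8-C4 at the transition state of the substituted carbon at substituted carbon path, 2.51 Å, and C5-C1, 2.50 Å, are about the same. As for progress there, at the transition state of the substituted carbon at substituted carbon path, C5-C1 and C8-C4 are about equally far along. Set side by side, the two paths are about the same in the mean share of their change in bond order that the two forming bonds have made and the synchronicity, all at the transition state.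

The products remain to be compared, each with its ring closed and its isopropyl group on C4. Between the two ring isomers, the reaction energy in electronic energy between the separate, relaxed molecules of the two sides at ωB97M-V/def2-TZVP//B3LYP-D3(BJ)/def2-SVP in the gas phase on the substituted carbon at unsubstituted carbon path, -85.5 kcal/mol, and that on the substituted carbon at substituted carbon path, -86.0 kcal/mol, are about the same. A second pair of barriers belongs beside the pair already given: the barrier in electronic energy above the separated molecules at B3LYP-D3(BJ)/def2-SVP in the gas phase on the substituted carbon at unsubstituted carbon path, -0.3 kcal/mol, and that on the substituted carbon at substituted carbon path, -0.5 kcal/mol, are about the same.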